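`c1csc([C:7]#[N+:3][O-:2])c1.C/[CH:4]=[CH:8]/C=O`

How do these two molecules join up, and how high is the climb on the way?

Start with the ring of five atoms in which the bonds change: C7, N3 and O2 come from one partner, C8 and C4 from the other. Here is the reaction as drawn: `c1csc([C:7]#[N+:3][O-:2])c1.C/[CH:4]=[CH:8]/C=O>>C[C@@H:4]1[O:2][N:3]=[C:7](c2cccs2)[C@H:8]1C=O`.

As drawn, from left to right, this step is a 1,3-dipolar cycloaddition of a nitrile oxide to an alkene.

Take the left side slowly. In `[O-:2][N+:3]#[C:7]c1cccs1`, C7 carries the ring with the sulfur atom and is joined by a triple bond to N3, and N3 carries O2. N3 bears a formal positive charge and O2 a formal negative one. In `C/[CH:4]=[CH:8]/C=O`, C8 and C4 share a double bond; C4 carries a methyl group and C8 carries the aldehyde group.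

Now compare the right side. Two bonds form, C7-C8 and O2-C4, and these close the ring. C8-C4 drops to a single bond. C7-N3 is drawn triple on the left and double on the right, while O2-N3 is drawn single on both sides. The formal charges on N3 and O2 are gone from the drawing, and the methyl group, the aldehyde group and the sulfur ring stay on the atoms that carried them.

Before we walk along the path, we need the terms for the numbers: here the level is B3LYP-D3(BJ)/def2-SVP in the gas phase, energies are told in electronic energy and a barrier is measured from the complex of the two partners, save where something else is named. Bond orders are Wiberg bond orders in the IAO basis.

Keep your eye on the pairs C7 with C8 and O2 with C4: once 24% of the stretch of the path in which the bonds change lies behind, the electronic energy at B3LYP-D3(BJ)/def2-SVP in the gas phase has come to 13.6 kcal/mol above the complex of the two partners; C7-C8 measures 2.40 Å (bond order 0.14), O2-C4 measures 2.31 Å (0.15).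

Where does the transition state for closing C7-C8 and O2-C4 lie? The transition state lies at 39% of the stretch of the path in which the bonds change.

How high is it? The calculation puts the climb at a 15.4 kcal/mol barrier in electronic energy above the complex of the two partners at B3LYP-D3(BJ)/def2-SVP in the gas phase. Right beside it stands a 17.1 kcal/mol barrier in electronic energy above the complex of the two partners at ωB97M-V/def2-TZVP//B3LYP-D3(BJ)/def2-SVP in the gas phase. The transition state is s-trans: the carbonyl group on C8 has its oxygen on the side of its bond to C8 away from the double bond C8-C4.

How far have the bond changes at C7, C8, O2 and C4 come there? Judged by how far the bond changes have come at the transition state, 30% on average (under 40% early, over 60% late), the transition state is early; the per cent of the stretch says where it lies on the way, which is another measure. The path runs in one stage.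

Return now to the same two pairs, C7 with C8 and O2 with C4: once 97% of the stretch of the path in which the bonds change lies behind, the electronic energy at B3LYP-D3(BJ)/def2-SVP in the gas phase has come to 19.4 kcal/mol below the complex of the two partners; C7-C8 measures 1.63 Å (bond order 0.90), O2-C4 measures 1.59 Å (0.83).

From the point at 97% of that stretch the energy has 10.1 kcal/mol yet to fall to the minimum at the product end of the path. The step has a reaction energy of -29.5 kcal/mol in electronic energy between the minima at the two ends of the path at B3LYP-D3(BJ)/def2-SVP in the gas phase. On the same geometries the more reliable ωB97M-V/def2-TZVP gives this step a reaction energy of -40.0 kcal/mol.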